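Note to self, reading the drawing: in `CC(N)[c:6]1o[n:1][c:3](O)[cH:5]1>>CC(N)[C:6]12O[N:1]1[C:3](O)=[CH:5]2` the aminoethyl side chain, a carbon bearing a methyl and an amino group, sits on C6, the hydroxyl group sits on C3, and C5 carries one hydrogen. The steps of one class all share one pattern of changing bonds between the same elements; in this step a carbon-nitrogen bond forms, an aromatic carbon-carbon bond becomes a double bond, an aromatic carbon-carbon bond becomes a single bond, an aromatic carbon-nitrogen bond becomes a single bond, an aromatic carbon-oxygen bond becomes a single bond and an aromatic nitrogen-oxygen bond becomes a single bond; the members are steps that start from one molecule, taken from two public data sets and computed anew. Membership goes by the changing bonds and by which of them share an atom, not by what else the molecule bears; the largest member has 10 non-hydrogen atoms. The reactant is a neutral isoxazole, a five-membered aromatic ring that runs C6, the ring oxygen, N1, C3, C5 and back to C6. C6 and N1 are the two ring atoms flanking the oxygen, and they are the pair that joins: C6-N1 forms across the ring. One molecule on its own does all of this, with no partner. C6-C5 drops to a single bond, C3-N1 drops to a single bond, and C3-C5 rises to a double bond. New in the product is a two-ring skeleton sharing the C6-N1 bond: a three-membered ring of C6, the oxygen and N1, fused to a four-membered ring of C6, C5, C3 and N1. C6 is now a saturated carbon bearing the oxygen, N1, C5 and the side chain, and N1 has three bonds, to the oxygen, C6 and C3. On geometries from B3LYP-D3(BJ)/def2-SVP throughout: electronic energies in the gas phase, with barriers from the minimum at the reactant end of the path. 90.4 kcal/mol at B3LYP/def2-SVP, 90.5 kcal/mol at B3LYP-D3(BJ)/def2-SVP: this step's barrier moves by +0.1 kcal/mol between the two. Among the 33 steps of its class computed alike the median move is +0.4 kcal/mol; between 0.0 kcal/mol and +0.7 kcal/mol lie eight of ten: this step lies inside that span. The class's median move is small, +0.4 kcal/mol, so it is the allowance that counts; take the barrier at B3LYP/def2-SVP of a next step computed alike and add the median of its class; the barrier at B3LYP-D3(BJ)/def2-SVP should lie within 0.4 kcal/mol of that: in the class itself that held for eight of ten or more of the steps. With nothing added this step's barrier at B3LYP/def2-SVP lies 0.1 kcal/mol from the one at B3LYP-D3(BJ)/def2-SVP; the class's median brings it to 90.8 kcal/mol, which is 0.3 kcal/mol off: within the allowance; on this step the median added makes the miss larger, not smaller. The 33 steps counted include this step.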